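The reaction `C[C:5]([CH3:8])=[C:7](C)[N-:1][N+:2]#[C:10]c1ccccc1>>C[C:5](=[CH2:8])/[C:7](C)=[N:1]\[N:2]=[CH:10]\c1ccccc1` requires one bond to be made, H8-C10, and one to be broken, H8-C8. As drawn, from left to right, this step is a [1,6] shift of hydrogen from a methyl group, cis to the dipole on the far carbon of the vinyl group, to the nitrile carbon of an N-vinyl nitrile imine, giving an azine. This shift is one of two rival steps of this nitrile imine, and this calculation does not show it to beat the other, ring closure to a 4H-pyrazole. In the reactant, N1 carries a formal negative charge and N2 a formal positive charge. N1 is bonded to C7 and to N2, and N2 is joined to C10 by a triple bond. C10 bears the phenyl group and no hydrogen. C7 bears a methyl group and is joined by a double bond to C5, which carries two methyl groups. One of these methyl groups contains C8 and H8. Six atoms make up the chain that links the two ends of the shift: C8, C5, C7, N1, N2 and C10. In the product, C10 bears the former H8 and the phenyl group, and N2-C10 is drawn as a double bond. C8 now bears two hydrogens, and C8-C5 rises to a double bond. C5-C7 drops to a single bond, and C7-N1 rises to a double bond. The product carries no formal charges. Counted from the reactant at its lowest located minimum: electronic energies, gas phase, geometries from B3LYP-D3(BJ)/def2-SVP throughout. At B3LYP-D3(BJ)/def2-SVP this step's barrier is 22.9 kcal/mol, at B3LYP-D3(BJ)/def2-TZVP 23.2 kcal/mol: a move by +0.3 kcal/mol. In its class 99 steps are computed alike, median move +0.5 kcal/mol; the middle eight tenths reach from +0.3 kcal/mol to +1.0 kcal/mol: this step lies at the lower edge of that span. The class's median move, +0.5 kcal/mol, is slight, and the allowance is what counts; take the barrier at B3LYP-D3(BJ)/def2-SVP of a next step computed alike and add the median of its class; the barrier at B3LYP-D3(BJ)/def2-TZVP should lie within 0.5 kcal/mol of that: for eight of ten or more of the counted steps the allowance was enough. If nothing is added, this step's barrier at B3LYP-D3(BJ)/def2-SVP is 0.3 kcal/mol off the one at B3LYP-D3(BJ)/def2-TZVP; the sum with the median is 23.4 kcal/mol, 0.2 kcal/mol the distance left: within the allowance. This step belongs to the 99 steps counted.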